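Notes for later, starting from what sits at the reacting atoms in the drawing: `N#CC[C:9](CC#N)=[C:8]=O.FC(F)(F)[C:7]#[CH:6]>>N#CC[C:9]1(CC#N)[C:8](=O)[CH:6]=[C:7]1C(F)(F)F`. As drawn, from left to right, this step is a [2+2] cycloaddition of a ketene with an alkyne to a cyclobutenone.

The ketene is `N#CC[C:9](CC#N)=[C:8]=O`. C8 is its central carbon, double-bonded to oxygen and to C9, and it carries nothing else. C9 carries two identical cyanomethyl groups: each is a methylene bonded to C9, ending in a cyano group. The alkyne is `FC(F)(F)[C:7]#[CH:6]`. Its triple bond runs between C6 and C7. C6 is the terminal carbon and carries one hydrogen. C7 carries the trifluoromethyl group.

Two bonds form. C9-C7 joins the ketene carbon bearing the cyanomethyl groups to the alkyne carbon bearing the trifluoromethyl group. C8-C6 joins the central ketene carbon to the alkyne carbon bearing the hydrogen. C9-C8 drops to a single bond. C6-C7, a triple bond in the alkyne, is a double bond in the product. The product is `N#CC[C:9]1(CC#N)[C:8](=O)[CH:6]=[C:7]1C(F)(F)F`, a one-to-one adduct with no atom lost. C9, C8, C6 and C7 make up its four-membered ring. C9 there has four carbon neighbours: C8, C7 and the two methylenes.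

Every barrier here is an electronic energy at B3LYP-D3(BJ)/def2-SVP; nothing was optimised in a solvent model: the gas-phase geometries are kept, and the energy in such a model is computed on them as they are; every barrier is taken from the separated molecules. For this step a barrier of 24.7 kcal/mol in the gas phase stands beside one of 25.2 kcal/mol in a conductor-like polarizable continuum model of acetonitrile, a shift of +0.5 kcal/mol with the change of medium. Taking the 80 counted steps of the class together, the shifts centre on a median of -1.7 kcal/mol, with eight of ten inside -3.2 kcal/mol to -0.4 kcal/mol; this step is one of the counted; it lies above that span. As for a further step of this class, the class's rule gives that step's barrier in the conductor-like model of acetonitrile as the one in the gas phase less 1.7 kcal/mol, in most cases within 1.5 kcal/mol, the span's greatest distance from the median; the margin takes up the spread of the shift: how near a continuum model comes to a real solvent is another matter; with 1.5 kcal/mol of margin on 1.7 kcal/mol, eight cases of ten share the sign of the shift, while its size runs from -3.2 kcal/mol to -0.4 kcal/mol. Taking this step as the case, 24.7 kcal/mol less 1.7 kcal/mol is 23.0 kcal/mol; computed in the conductor-like model of acetonitrile, the barrier is 25.2 kcal/mol, a distance of 2.2 kcal/mol, outside the margin; the barrier in the gas phase, left as it is, lies 0.5 kcal/mol from the value computed in the conductor-like model of acetonitrile: nearer than the rule's estimate.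

How often such an estimate holds was counted on some computed cases of the class; for further cases it may hold less often.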